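Notes to self on this one. Reading along `CC(=O)OC[C:4]#[N+:1][CH-:9][C:7](C1CC1)=[O:2]>>CC(=O)OC[c:4]1[n:1][cH:9][c:7](C2CC2)[o:2]1`, C4 carries a methylene with the ester group on it, and C4 is triply bonded to N1, which holds the formal plus charge. Next comes C9, a carbon with one hydrogen and the formal minus charge. C9 is joined to C7, and C7 bears the cyclopropyl group and is double-bonded to O2. The chain from C4 to O2 runs through N1, C9 and C7, and C4-O2 is the new bond that closes it. In the drawn product, C4-N1 drops to a double bond, C7-O2 drops to a single bond and C9-C7 rises to a double bond. That product has a five-membered ring carrying the cyclopropyl group and the methylene with its ester group. The step drawn here, read from left to right, is a ring closure of a C-acyl nitrile ylide to an oxazole.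

The saddle point and the minima on both sides were optimised at B3LYP-D3(BJ)/def2-SVP, in gas phase; every other level here is a single point on those geometries. So what do I want to keep from this? How high is the barrier to closing C4-O2 at each level? How far apart do the numbers sit from one level to the next? And what does the reaction energy come to at each of them?

Here the level is B3LYP-D3(BJ)/def2-SVP in the gas phase, energies are told in electronic energy and a barrier is measured from the reactant at its lowest located minimum, save where something else is named. Shifts go down in my notes ahead of the barriers, starting with the dispersion term. For that term, at B3LYP-D3(BJ)/def2-SVP, in electronic energy, the D3(BJ) dispersion term raises the barrier, counted from the reactant at its lowest located minimum, by 1.3 kcal/mol. Next comes the change of basis set, where going from B3LYP-D3(BJ)/def2-SVP to B3LYP-D3(BJ)/6-31G(d)//B3LYP-D3(BJ)/def2-SVP, in electronic energy in the gas phase, moves the barrier, counted from the reactant at its lowest located minimum, by 0.1 kcal/mol: the two values count as about the same.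

Now the barriers themselves, in that same order: on the geometries optimised at B3LYP-D3(BJ)/def2-SVP, the saddle point's and those of the minima on both sides, the barrier in electronic energy above the reactant at its lowest located minimum in the gas phase comes to 4.6 kcal/mol at B3LYP-D3(BJ)/def2-SVP, 3.3 kcal/mol at B3LYP/def2-SVP and 4.5 kcal/mol at B3LYP-D3(BJ)/6-31G(d).

Last entry for my notes is the whole trip from the open chain to the ring. For this trip the calculation has a -34.9 kcal/mol reaction energy in electronic energy between the reactant and the product, each at its lowest located minimum at B3LYP-D3(BJ)/def2-SVP in the gas phase. With the dispersion term left out, the entry is a -36.8 kcal/mol reaction energy in electronic energy between the reactant and the product, each at its lowest located minimum at B3LYP/def2-SVP//B3LYP-D3(BJ)/def2-SVP in the gas phase. The other basis set gives a -35.6 kcal/mol reaction energy in electronic energy between the reactant and the product, each at its lowest located minimum at B3LYP-D3(BJ)/6-31G(d)//B3LYP-D3(BJ)/def2-SVP in the gas phase.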